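`CC(=O)[N-:9]/[N+:7](C)=[N:3]/C.C[Se][CH:6]=[CH2:1]`

The bonds at issue are N3-C6, N9-C1, N3-N7 and C6-C1, in this reaction: `CC(=O)[N-:9]/[N+:7](C)=[N:3]/C.C[Se][CH:6]=[CH2:1]>>C[Se][C@@H:6]1[N:3](C)[N:7](C)[N:9](C(C)=O)[CH2:1]1`.

The step drawn here, read from left to right, is a 1,3-dipolar cycloaddition of an azimine to an alkene.

What are the two molecules? The azimine `C/[N:3]=[N+:7](\C)[N-:9]C(C)=O` holds an open chain of three nitrogen atoms, N3, N7 and N9. N7 stands in the middle, carries a methyl group and a formal positive charge, and is joined to N3 by a double bond and to N9 by a single bond. N9 carries the formal negative charge. The alkene `[CH2:1]=[CH:6][Se]C` has its double bond between C6 and C1.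

What sits on the reacting atoms? N3 bears a methyl group. N9 bears an acetyl group, so its neighbour outside the chain is a carbonyl carbon. C6 bears a methylseleno group and one hydrogen, with the selenium bonded directly to C6. C1 is a methylene end with two hydrogens. The two ends of the nitrogen chain differ, and so do the two ends of the alkene.

Which atom meets which? As drawn, N3, the end with the methyl group, meets C6, the carbon with the selenium. N9, the end with the acetyl group, meets C1.

What is made and what is lost? Two bonds form: N3-C6 and N9-C1. N3-N7 drops to a single bond, and C6-C1 drops to a single bond. The formal charges on N7 and N9 are gone in the drawn product.

What does the product look like? The molecule `C[Se][C@H]1CN(C(C)=O)N(C)N1C` holds a five-membered ring of three nitrogen atoms and two carbon atoms, all joined by single bonds. The two methyl groups and the acetyl group stay on their nitrogen atoms. The methylseleno group stays on its carbon, which is a stereocentre as drawn.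

How is the product reached? The calculation follows a path from a saddle point of exo shape down to both ends. How far have N3-C6 and N9-C1 come at that saddle point?

A bond's progress is the share made of its change in Wiberg bond order from end to end of the path; the energies, electronic, in the gas phase, at B3LYP-D3(BJ)/def2-SVP, count from the complex of the two partners. The barrier comes to 15.9 kcal/mol, the reaction energy to -28.9 kcal/mol. At the saddle point N3-C6 measures 2.16 Å (bond order 0.36) and N9-C1 measures 2.10 Å (bond order 0.37). There the two forming bonds have come 37% of their way on the mean; in its class, 45 steps computed alike, the median is 39% and eight of ten lie between 35% and 41%: this step lies inside that span. Halved at the median of their reaction energies, -26.9 kcal/mol, these steps show a median of 38% at the saddle points of the more downhill half and of 40% in the other half: in this class the bonds have come less far at the saddle points of the more downhill steps; this step is of the more downhill half. Three classes, computed alike and ordered by their median reaction energies, each with that median and, behind it, the median of how far the bonds have come at its saddle points: a retro-Diels-Alder loss of dinitrogen from the bicyclic adduct of an azine and an alkene, 196 steps: -35.2 kcal/mol, 39%; this step's class, 45 steps: -26.9 kcal/mol, 39%; a loss of carbon dioxide from a 1,3,4-oxathiazol-2-one to a nitrile sulfide, 44 steps: +8.6 kcal/mol, 62%. Eight of ten or more of the steps of this step's class keep within 4 points of its median; allow for as much on a next step of the class; less far the more downhill that next step is.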